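Reading `O=[C:6]1[CH2:9][CH:7]=[C:3](C(F)F)[CH2:5][O:8]1` as drawn: a six-membered ring holding an ester group. The difluoromethyl group sits on C3, one end of the ring double bond to C7. C5, a methylene, links C3 to the ring oxygen O8. C9, the other methylene, links C7 to the carbonyl carbon C6.

What has to happen: C9-C6 breaks and C5-O8 breaks. C6 leaves with O8 and its carbonyl oxygen as `O=[C:6]=[O:8]`, and the four carbons stay behind as `[CH2:9]=[CH:7][C:3](=[CH2:5])C(F)F`. C9-C7 rises to a double bond, C3-C5 rises to a double bond, O8-C6 rises to a double bond, and C7-C3 drops to a single bond.

What to expect from that? The forecaster reasoned that the great stability of carbon dioxide and the conjugation gained in the diene would drive the step. It expected two sigma bonds to be traded for two pi bonds plus that conjugation, and it concluded that the step would run clearly downhill in electronic energy. The forecaster argued that both breaking bonds would have to stretch considerably on the way to the saddle point. It expected the climb to be paid for by that stretching.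

Now the numbers, with one convention: energies are given in electronic energy at ωB97M-V/def2-TZVP//B3LYP-D3(BJ)/def2-SVP in the gas phase, unless something else is named, and a barrier is counted from the reactant at its lowest located minimum. The climb to the saddle point comes out as a 47.0 kcal/mol barrier in electronic energy above the reactant at its lowest located minimum at ωB97M-V/def2-TZVP//B3LYP-D3(BJ)/def2-SVP in the gas phase. The blind forecast of 44.0 kcal/mol for the barrier in electronic energy above the reactant at its lowest located minimum at ωB97M-V/def2-TZVP//B3LYP-D3(BJ)/def2-SVP in the gas phase lies 3.0 kcal/mol under the calculated value. Between the separated sides the calculation finds a reaction energy of 2.5 kcal/mol in electronic energy between the separate, relaxed molecules of the two sides at ωB97M-V/def2-TZVP//B3LYP-D3(BJ)/def2-SVP in the gas phase. As for the balance of the whole step, the blind forecast of -20.0 kcal/mol for the reaction energy in electronic energy between the separate, relaxed molecules of the two sides at ωB97M-V/def2-TZVP//B3LYP-D3(BJ)/def2-SVP in the gas phase lies 22.5 kcal/mol under the calculated value.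

Next, the same saddle point in other kinds of energy. Adding zero-point energy gives a 44.5 kcal/mol barrier in electronic energy with zero-point energy above the reactant at its lowest located minimum at ωB97M-V/def2-TZVP//B3LYP-D3(BJ)/def2-SVP in the gas phase. Enthalpy comes out as a 44.5 kcal/mol barrier in enthalpy above the reactant at its lowest located minimum at ωB97M-V/def2-TZVP//B3LYP-D3(BJ)/def2-SVP in the gas phase.

The free energy of activation is the free-energy difference between the saddle point and the reactant it starts from, the quantity that enters a rate constant.

The harmonic treatment gives a 44.8 kcal/mol barrier in free energy (harmonic, 1 atm) above the reactant at its lowest located minimum at ωB97M-V/def2-TZVP//B3LYP-D3(BJ)/def2-SVP in the gas phase. Changing the treatment of the low modes gives a 44.6 kcal/mol barrier in free energy (low modes after Grimme, 1 atm) above the reactant at its lowest located minimum at ωB97M-V/def2-TZVP//B3LYP-D3(BJ)/def2-SVP in the gas phase. Changing the standard state gives a 44.8 kcal/mol barrier in free energy (harmonic, 1 M) above the reactant at its lowest located minimum at ωB97M-V/def2-TZVP//B3LYP-D3(BJ)/def2-SVP in the gas phase, and with both changes the calculation has a 44.6 kcal/mol barrier in free energy (low modes after Grimme, 1 M) above the reactant at its lowest located minimum at ωB97M-V/def2-TZVP//B3LYP-D3(BJ)/def2-SVP in the gas phase.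

The same comparison on the geometry's own functional, for reference: going from electronic energy to electronic energy with zero-point energy at B3LYP-D3(BJ)/def2-SVP in the gas phase lowers the barrier, counted from the reactant at its lowest located minimum, by 2.5 kcal/mol. Also, going from electronic energy to enthalpy at B3LYP-D3(BJ)/def2-SVP in the gas phase lowers the barrier, counted from the reactant at its lowest located minimum, by 2.5 kcal/mol. For the free energy, going from electronic energy to free energy (harmonic, 1 M) at B3LYP-D3(BJ)/def2-SVP in the gas phase lowers the barrier, counted from the reactant at its lowest located minimum, by 2.2 kcal/mol. With the other low-mode treatment, going from electronic energy to free energy (low modes after Grimme, 1 M) at B3LYP-D3(BJ)/def2-SVP in the gas phase lowers the barrier, counted from the reactant at its lowest located minimum, by 2.4 kcal/mol.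

Now the functionals, geometries untouched. The barrier in electronic energy above the reactant at its lowest located minimum in the gas phase, always with the saddle point and the minima on both sides as optimised at B3LYP-D3(BJ)/def2-SVP, comes to 41.9 kcal/mol at B3LYP-D3(BJ)/def2-SVP, 49.3 kcal/mol at M06-2X/6-31G(d), 44.7 kcal/mol at PBE0-D3(BJ)/def2-TZVP, 45.3 kcal/mol at ωB97X-D/6-311+G(d,p) and 47.0 kcal/mol at ωB97M-V/def2-TZVP. Written as shifts, going from B3LYP-D3(BJ)/def2-SVP to M06-2X/6-31G(d)//B3LYP-D3(BJ)/def2-SVP, in electronic energy in the gas phase, raises the barrier, counted from the reactant at its lowest located minimum, by 7.5 kcal/mol. Next, going from B3LYP-D3(BJ)/def2-SVP to PBE0-D3(BJ)/def2-TZVP//B3LYP-D3(BJ)/def2-SVP, in electronic energy in the gas phase, raises the barrier, counted from the reactant at its lowest located minimum, by 2.8 kcal/mol. And going from B3LYP-D3(BJ)/def2-SVP to ωB97X-D/6-311+G(d,p)//B3LYP-D3(BJ)/def2-SVP, in electronic energy in the gas phase, raises the barrier, counted from the reactant at its lowest located minimum, by 3.4 kcal/mol.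

Solvent goes last. Going from the gas phase to a conductor-like polarizable continuum model of toluene at B3LYP-D3(BJ)/def2-SVP, in electronic energy, moves the barrier, counted from the reactant at its lowest located minimum, by 0.5 kcal/mol, which counts as about the same. Going from the gas phase to the SMD (solvation model based on density) continuum model of toluene at B3LYP-D3(BJ)/def2-SVP, in electronic energy, moves the barrier, counted from the reactant at its lowest located minimum, by 0.2 kcal/mol, which counts as about the same. Going from the gas phase to the SMD (solvation model based on density) continuum model of acetonitrile at B3LYP-D3(BJ)/def2-SVP, in electronic energy, moves the barrier, counted from the reactant at its lowest located minimum, by 0.7 kcal/mol, which counts as about the same.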